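The question is which bonds change in this step and what barrier the calculation finds for it. In the reactant `C[Se@:7](=[O:6])[CH:2]1CC(CC#N)(CC#N)[CH2:8]1`, the ring carbon C2 bears Se7, which carries a methyl group and a doubly bonded O6 and is drawn as a stereocentre. C8, a ring methylene, is bonded to C2. The ring has four carbons, and the ring carbon bonded to C8 and to the remaining ring methylene bears two cyanomethyl groups. Written out, the step is `C[Se@:7](=[O:6])[CH:2]1CC(CC#N)(CC#N)[CH2:8]1>>C[Se:7][OH:6].N#CCC1(CC#N)C[CH:2]=[CH:8]1`. The step drawn here, read from left to right, is a selenoxide syn elimination. H8, one of the two hydrogens on C8, passes to O6: H8-C8 breaks and H8-O6 forms. C2-Se7 breaks, and Se7 leaves the ring with its methyl group and O6. C8-C2 rises to a double bond. One product is `C[Se]O`, in which selenium bears the methyl group and a hydroxyl oxygen, with the selenium-oxygen bond drawn single. The other is `N#CCC1(CC#N)C[CH:2]=[CH:8]1`, a cyclobutene with one hydrogen on each of C2 and C8. Barriers are heights above the reactant at its lowest located minimum; barriers are told in electronic energy, at B3LYP-D3(BJ)/def2-SVP; the structures are the gas-phase ones throughout, and a solvent model is laid on them in single-point calculations. From a conductor-like polarizable continuum model of acetonitrile to the SMD (solvation model based on density) continuum model of acetonitrile this step's barrier goes from 25.1 kcal/mol to 24.9 kcal/mol, a shift of -0.2 kcal/mol with the change of model. Across the 148 steps counted in this class, the barrier shifts by a median of -0.4 kcal/mol, in eight of ten steps by -0.7 kcal/mol to -0.1 kcal/mol; this step does not belong to those counted and lies within that span. Should a further step of the class come up, its barrier in the conductor-like model of acetonitrile less 0.4 kcal/mol stands for the one in the SMD model of acetonitrile; the margin that goes with the estimate is 0.3 kcal/mol, the span's greatest distance from the median; no error of a continuum model is in that margin, only the spread of the shift; more than half of the median shift is margin here (0.3 kcal/mol of 0.4 kcal/mol): the direction carries to a further step, the size much less so. This step's barrier by the rule is 25.1 kcal/mol less 0.4 kcal/mol, which is 24.7 kcal/mol; in the SMD model of acetonitrile the calculation finds 24.9 kcal/mol, so that 0.2 kcal/mol lies between the two, inside the margin; the barrier in the conductor-like model of acetonitrile, left as it is, lies just as far from the value computed in the SMD model of acetonitrile, 0.2 kcal/mol.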